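Student: Given `C/[CH:3]=[N:1]\N.C[CH2:7][N:9]=[O:6]>>C[CH:3]([N:1](N)[N:9]=[O:6])[CH2:7]C`, which bonds have to be made and broken, and how far does the barrier of this step depend on the kind of calculation?

Tutor: The steps classed with this one are steps that start from two molecules, taken from a public data set and computed anew; they share one pattern of bonds with it: a carbon-carbon bond forms, a nitrogen-nitrogen bond forms, a carbon-nitrogen bond breaks and a carbon-nitrogen double bond becomes a single bond. The sorting looks at the changing bonds and at which of them share an atom, at nothing beyond in the molecules; the members hold up to 10 non-hydrogen atoms. The bonds to make are C7-C3 and N9-N1, and the bond to break is C7-N9; C3-N1 drops to a single bond. The molecule `C/[CH:3]=[N:1]\N` is the hydrazone of acetaldehyde: C3 bears a methyl group and one hydrogen and is doubly bonded to N1, and N1 bears an amino group. The molecule `C[CH2:7][N:9]=[O:6]` is nitrosoethane: C7 is a methylene carbon that bears a methyl group and is singly bonded to N9, and N9 bears O6 through a double bond. In the same step the ethyl group and the nitroso group of nitrosoethane part, and each goes to one end of the C3-N1 double bond. At the saddle point C3, N1, N9 and C7 form a ring, and O6 lies outside it. The product `C[CH2:7][CH:3](C)[N:1](N)[N:9]=[O:6]` has its new bonds at C3 and N1: C3 now bears the ethyl group through C7, beside its methyl group and hydrogen, and N1 now bears the nitroso group through N9, beside its amino group.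

Both barriers are electronic energies in the gas phase, counted from the separated molecules, on geometries from B3LYP-D3(BJ)/def2-SVP. +11.1 kcal/mol: by so much this step's barrier moves from B3LYP-D3(BJ)/def2-SVP, 45.4 kcal/mol, to ωB97M-V/def2-TZVP, 56.5 kcal/mol. For that change the class's median is +6.7 kcal/mol over 44 steps computed alike; eight of ten lie between +4.8 kcal/mol and +9.7 kcal/mol; this step lies over the upper end of that span. For a next step computed alike expect the barrier at ωB97M-V/def2-TZVP within 3.0 kcal/mol of its barrier at B3LYP-D3(BJ)/def2-SVP plus the class's median: eight of ten or more of the counted steps lay inside. This step's own barriers, 45.4 kcal/mol at B3LYP-D3(BJ)/def2-SVP and 56.5 kcal/mol at ωB97M-V/def2-TZVP, differ by 11.1 kcal/mol; with the median added the sum reads 52.1 kcal/mol and misses by 4.4 kcal/mol: outside the allowance. This step belongs to the 44 steps counted.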